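Look at what sits on the reacting atoms in `C=CC[N+:3](=[CH2:2])[O-:6].C1CC1[CH:1]=[CH2:5]>>C=CC[N:3]1[CH2:2][CH2:5][C@H:1](C2CC2)[O:6]1`. The step drawn here, read from left to right, is a 1,3-dipolar cycloaddition of a nitrone to an alkene.

On the nitrone `C=CC[N+:3](=[CH2:2])[O-:6]`, C2 is an unsubstituted methylene end, with two hydrogens and a double bond to N3. N3 carries a formal positive charge and O6 a formal negative charge. The third group on N3 is an allyl group, joined through its own methylene carbon. The double bond of that allyl group bears no label, and it is drawn intact in the product.

The partner `[CH2:5]=[CH:1]C1CC1` is vinylcyclopropane. Its double bond runs between C1 and C5. C5 is a methylene end too, with two hydrogens. C1 bears one hydrogen and the cyclopropyl group, a three-membered carbon ring attached to C1 through one of its corners. That ring is also drawn intact in the product.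

Two bonds form between the partners: C2-C5, joining the two methylene ends, and O6-C1, joining the negatively charged oxygen to the carbon that bears the cyclopropyl group. C2-N3 drops to a single bond, and C5-C1 drops to a single bond. The formal charges on N3 and O6 are gone in the product `C=CC[N:3]1[CH2:2][CH2:5][C@H:1](C2CC2)[O:6]1`. What is new in it is a saturated five-membered ring of N3, C2, C5, C1 and O6, an isoxazolidine, with the nitrogen and the oxygen still bonded to each other. N3 keeps the allyl group, and C1 is now a stereocentre, drawn as one enantiomer, bearing its hydrogen, the cyclopropyl group, O6 and C5.

On geometries from B3LYP-D3(BJ)/def2-SVP throughout: electronic energies in the gas phase, with barriers from the separated molecules. At M06-2X/def2-TZVP this step's barrier is 12.3 kcal/mol, at ωB97M-V/def2-TZVP 11.5 kcal/mol: a move by -0.8 kcal/mol. Its class, 299 steps computed alike, has a median of -0.7 kcal/mol for that change, with eight of ten from -1.3 kcal/mol to -0.2 kcal/mol: this step lies inside that span. For a next step of this class computed alike: add the class's median to the barrier at M06-2X/def2-TZVP and allow for 0.6 kcal/mol: so near the sum came to the barrier at ωB97M-V/def2-TZVP in eight of ten or more of these steps. On this step itself 12.3 kcal/mol with the median added gives 11.6 kcal/mol, 0.1 kcal/mol from the 11.5 kcal/mol at ωB97M-V/def2-TZVP: within that allowance.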